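`CC(C)O/[CH:8]=[CH:7]\[CH2:1][O:9][C:2]#[N:3]>>CC(C)O[C@@H:8]([CH:7]=[CH2:1])[N:3]=[C:2]=[O:9]`

`CCC/[CH:8]=[CH:7]\[CH2:1][O:9][C:2]#[N:3]>>CCC[C@H:8]([CH:7]=[CH2:1])[N:3]=[C:2]=[O:9]`

The pair shown is made of two reactions of a single class: from left to right as drawn, a [3,3]-sigmatropic rearrangement of an allylic cyanate or thiocyanate to an isocyanate or isothiocyanate each time.

A single change separates the two structures: where the isopropoxy member carries an isopropoxy group, the propyl member carries a propyl group. On the left-hand side of each reaction stands an open chain in which the cyano group, C2 triply bonded to N3, is attached through O9 to the methylene carbon C1, and C1 is joined to C7, the alkene partner of C8. On the right-hand side stands the isomeric isocyanate. The same bonds differ between the two sides in both members. The right-hand side has a new bond, N3-C8, and the bond O9-C1 is gone. C7-C8 drops to a single bond, and C1-C7 rises to a double bond, leaving C1 as a methylene end. C2-O9 rises to a double bond, and N3-C2 is triple on the left-hand side and double on the right-hand side. The changed group stands directly on C8, an atom whose bonds change, on both sides of the reaction: it is attached through its oxygen in the isopropoxy member and through a methylene carbon in the propyl member.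

Lower means more negative or less positive, and a lower member is named only where the two differ by more than 1.0 kcal/mol; only the medium changes; the reaction energies stay electronic and at B3LYP-D3(BJ)/def2-SVP; both reaction energies are defined alike: the difference between the reactant and the product, each at its lowest located minimum, with the left-hand side subtracted; reactants and products keep their gas-phase structures, and the solvent model is applied to these in a single-point calculation.

The reaction energies in the gas phase are -25.0 kcal/mol (the isopropoxy member) and -29.9 kcal/mol (the propyl member), so that the propyl member lies 4.9 kcal/mol lower.

In a conductor-like polarizable continuum model of acetonitrile the isopropoxy member shows a reaction energy of -21.7 kcal/mol, the propyl member one of -26.9 kcal/mol: the propyl member is lower in reaction energy by 5.2 kcal/mol.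

Run the propyl member's reaction forwards and the isopropoxy member's backwards, on paper: the energy of that exchange is the propyl member's reaction energy less the isopropoxy member's.

Putting the conductor-like model of acetonitrile in place of the gas phase shifts the isopropoxy member's reaction energy by +3.3 kcal/mol and the propyl member's by +3.0 kcal/mol: the difference goes from -4.9 kcal/mol to -5.2 kcal/mol, a change of 0.3 kcal/mol.

Within the class (205 counted pairs from 147 reactions), signs aside, the median is 2.8 kcal/mol for a reaction energy's shift and 0.5 kcal/mol for a difference's change, and 1.0 kcal/mol bounds the change in eight pairs out of ten; ranking is possible in the gas phase for 151 pairs: in the conductor-like model of acetonitrile the ranking comes out the same in 136, opposite in none, too close to call in 15; this pair was itself counted.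

Looking ahead to the next pair of this class, take the difference in the conductor-like model of acetonitrile to be its value in the gas phase: within 1.0 kcal/mol of that value eight times out of ten; the lower member stays the lower in 136 of 151 pairs that can be ranked; one reaction energy alone shifts by 2.8 kcal/mol in the median, at least double the 0.5 kcal/mol of a difference; whether the continuum model is right in itself, these counts do not say.

In this pair the difference changes by 0.3 kcal/mol, within the rule's 1.0 kcal/mol; the ranking is the same both times: the propyl member lies lower in the gas phase and in the conductor-like model of acetonitrile.

How often such an estimate holds was counted on some computed cases of the class; for further cases it may hold less often.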